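Groups first, as drawn in `N[C:6](=[O:8])/[CH:2]=[CH:1]/N>>N[C:6]1=[CH:2][C@@H:1](N)[O:8]1`: C1 carries an amino group and one hydrogen, C2 carries one hydrogen, and C6 is the carbonyl carbon of a primary amide, with its own amino group and a double bond to O8. What changes in this step is this: a carbon-oxygen bond forms, a carbon-carbon single bond becomes a double bond, a carbon-carbon double bond becomes a single bond and a carbon-oxygen double bond becomes a single bond; the class of this step holds steps that start from one molecule, taken from a public data set and computed anew, that share one pattern of such changes with it. For the class it counts which bonds change and which of them share an atom, nothing else in the molecule; no member has more than 9 non-hydrogen atoms. The reactant is an open-chain unsaturated primary amide: C6 is bonded to C2, and C2 is double-bonded to C1. The amino group on C1 and the amide carbon C6 stand trans across that double bond as drawn. O8 is terminal and bonded to C6 alone. One molecule reacts here, and its product is an isomer. O8 attaches to C1, and the C1-O8 bond forms. C2-C1 drops to a single bond, C6-C2 rises to a double bond, and C6-O8 drops to a single bond. At the saddle point, C1, C2, C6 and O8 form a ring of four atoms. The product, `N[C:6]1=[CH:2][C@@H:1](N)[O:8]1`, has a four-membered ring of one oxygen and three carbons. C1 is now a stereocentre bearing O8, C2, its amino group and a hydrogen, and C6 now bears its amino group, O8 by a single bond and a double bond to C2. Gas phase, electronic energies, barriers from the minimum at the reactant end of the path; the geometries come from B3LYP-D3(BJ)/def2-SVP. This step's barrier reads 43.5 kcal/mol at M06-2X/def2-TZVP and 41.4 kcal/mol at ωB97M-V/def2-TZVP, a move by -2.1 kcal/mol. Among the 123 steps of its class computed alike the median move is -2.5 kcal/mol; between -3.0 kcal/mol and -2.0 kcal/mol lie eight of ten: this step lies inside that span. What carries over to a next step computed alike is the barrier at M06-2X/def2-TZVP plus the class's median, with an allowance of 0.5 kcal/mol, as an estimate of the barrier at ωB97M-V/def2-TZVP: in the class itself that held for eight of ten or more of the steps. 2.1 kcal/mol is this step's miss with nothing added, 0.4 kcal/mol its miss with the median added (43.5 kcal/mol gives 41.0 kcal/mol, against 41.4 kcal/mol at ωB97M-V/def2-TZVP); the second is within the allowance. The 123 steps counted include this step.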